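`C=C/[CH:3]=[N+:6](\C)[CH2-:2].CC[C:4]#[C:7]C>>C=C[C@@H:3]1[N:6](C)[CH2:2][C:7](C)=[C:4]1CC`

`C=C/[CH:3]=[N+:6](\C)[CH2-:2].C[C:7]#[C:4]C(F)(F)F>>C=C[C@H:3]1[N:6](C)[CH2:2][C:7](C)=[C:4]1C(F)(F)F`

The pair shown is made of two reactions of a single class: each time, from left to right as drawn, a 1,3-dipolar cycloaddition of an azomethine ylide to an alkyne.

One group is swapped between the two drawings: the ethyl member has an ethyl group on C4 of the alkyne, and the trifluoromethyl member has a trifluoromethyl group on that carbon. On the left-hand side of each reaction stand two separate molecules. One is the azomethine ylide, shared by both members, with a vinyl group on C3, a methyl group on N6, a positive formal charge on N6 and a negative formal charge on C2. The other is the alkyne, with C4 and C7 joined by a triple bond and a methyl group on C7. On the right-hand side stands a single molecule with a ring of five atoms: C3, N6, C2, C7 and C4. It has two bonds that the left-hand side lacks, C3-C4 and C2-C7. No bond between two atoms is gone outright. C3-N6 drops to a single bond, C4-C7 is triple on the left and double on the right, and the formal charges on N6 and C2 are gone. The changed group sits directly on C4 on both sides: on an alkyne carbon on the left, on a ring carbon on the right, and C4 is an atom whose bonds change.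

Two reaction energies within 1.0 kcal/mol of each other are too close to call; otherwise the more negative one is named as the lower; the same structures, those optimised at B3LYP-D3(BJ)/def2-SVP, are used at both levels; one definition serves both members: right-hand side less left-hand side, taken between the separate, relaxed molecules of the two sides; the four reaction energies are electronic energies, computed for the gas phase.

Taken at M06-2X/def2-TZVP, the reaction energy is -74.4 kcal/mol in the ethyl member's case and -80.3 kcal/mol in the trifluoromethyl member's: a difference of 5.9 kcal/mol, and the trifluoromethyl member lies lower.

The ethyl member has a reaction energy of -81.8 kcal/mol at ωB97M-V/def2-TZVP, the trifluoromethyl member one of -87.2 kcal/mol: the trifluoromethyl member is lower in reaction energy by 5.4 kcal/mol.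

The difference, the trifluoromethyl member's reaction energy less the ethyl member's, is itself a reaction energy: that of a formal exchange, the trifluoromethyl member's reaction run forwards and the ethyl member's run backwards.

The shifts from M06-2X/def2-TZVP to ωB97M-V/def2-TZVP are -7.4 kcal/mol (the ethyl member) and -6.9 kcal/mol (the trifluoromethyl member); that takes the difference from -5.9 kcal/mol to -5.4 kcal/mol: a change of 0.5 kcal/mol.

Within the class (876 counted pairs from 582 reactions), this change of level shifts a reaction energy by 5.6 kcal/mol and the difference within a pair by 0.4 kcal/mol, median sizes; in eight pairs out of ten the difference changes by at most 0.9 kcal/mol; 762 pairs can be ranked at M06-2X/def2-TZVP, and at ωB97M-V/def2-TZVP the ranking is unchanged in 750, reversed in none and lost, as too close, in 12; this pair is one of the pairs counted for the class.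

In the case of one more pair from this class, the difference at M06-2X/def2-TZVP is kept as the estimate at ωB97M-V/def2-TZVP, with 0.9 kcal/mol either way covering eight cases out of ten; in 750 of the 762 ranked pairs the lower member stays the same; one reaction energy alone shifts by 5.6 kcal/mol in the median, at least double the 0.4 kcal/mol of a difference; agreement between the two settings is counted; the accuracy of either level is a separate matter.

For this pair the rule is off by 0.5 kcal/mol, a miss within the 0.9 kcal/mol that covers eight pairs in ten; and the trifluoromethyl member keeps the lower reaction energy from M06-2X/def2-TZVP to ωB97M-V/def2-TZVP.

How often such an estimate holds was counted on some computed cases of the class; for further cases it may hold less often.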